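`[RhH2+:5]<-1<-2(<-[CH2:3]=[CH:2]2c2c(nn(c(=O)c2[NH2:4])CCCC)C)(<-[OH:1]C)<-[P:7](c2ccccc2)(c2ccccc2)CC[P:6]1(c1ccccc1)c1ccccc1>>[RhH+:5]<-1(<-[OH:1]C)(<-[P:7](CC[P:6]1(c1ccccc1)c1ccccc1)(c1ccccc1)c1ccccc1)[C@H:2](c1c([NH2:4])c(n(CCCC)nc1C)=O)[CH3:3]`

Begin at the butyl chain, which sits on a nitrogen of a six-membered ring. That nitrogen has a carbonyl carbon on one side and a second ring nitrogen on the other, and the ring carbon beyond that second nitrogen carries a methyl group. Past the carbonyl, the next ring carbon carries the amino group N4. The remaining ring carbon carries C2, and C2-C3 is a vinyl group held side-on by Rh5, which also holds H5. What happens here is a hydride shift from a cationic rhodium dihydride to the end carbon of a bound alkene. In the starting complex Rh5 carries bis(diphenylphosphino)ethane and methanol. At the start the alkene is already lined up with the bond from Rh5 to H5. The whole carries a single positive charge overall, with no counterion. One arrangement of the ligands was computed. Behind the energies and geometries stands OrbMol v2, a neural network potential.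

Given the drawing, the kind of step and a note on the starting form, and no number, the forecaster judged that an electron-poor cationic metal with its alkene already aligned needed little reorganisation. It took H5 to be strongly activated by a firm donor opposite, probably phosphorus or the other hydride, and the charged metal to polarise the alkene, which made transfer to the unsubstituted end carbon C3 easy while C2 stayed on the metal as a secondary benzylic-type alkyl. It weighed the electron-poor ring and its carbonyl, which could support carbon-metal density at C2, against the donating amino group, and it allowed for some strain from the ring and the phenyl groups, settling on a low barrier. It saw a metal-hydride bond and a side-on alkene contact traded for a carbon-hydrogen bond and a stronger metal-carbon bond, which favoured the product. The open site and the bulky secondary alkyl counted against that gain, though an agostic contact through H5 in the new methyl group promised to recover some energy, and it settled on moderate exothermicity. With a low barrier and a downhill step, it placed the saddle point early, with the bond from the metal to H5 stretched and the bond from C3 to H5 still long.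

OrbMol v2 aims to copy ωB97M-V/def2-TZVPD, and a small network trained at that level on similar steps corrected the electronic energies. The electronic energies contain no zero-point energy, while a hydrogen moves in this step. Values are gas-phase electronic energy, counted from the first minimum. The computation finds an activation barrier of 3.1 kcal/mol. The path started from a single initial conformer. On the barrier the forecaster named 6.5 kcal/mol, which is 3.4 kcal/mol too high. The profile also holds an activation barrier of 7.5 kcal/mol for the way back. The second minimum sits 4.4 kcal/mol below the first. The guess for end minus start, -8.0 kcal/mol, lay 3.6 kcal/mol too low.

The geometry follows the same path. C3-H5 forms, and Rh5-H5 and Rh5-C3 pass into an agostic contact. Rh5-H5 measures 1.61 Å at the saddle point, against 1.57 Å at the start and 1.87 Å at the end. For Rh5-H5 in the transition state the guess came to 1.70 Å, 0.09 Å too long. No length is given for C3-H5 at the saddle point, where the method is less sure. At the end C3-H5 is 1.17 Å. At the end H5 and C3 are held by Rh5 in an agostic contact that is not drawn. At the start Rh5-C3 is 2.26 Å, at the transition state 2.24 Å, at the end 2.35 Å. At the start C2-C3 is 1.38 Å, at the saddle point 1.42 Å, at the end 1.50 Å. At the transition state Rh5-C2 is 2.21 Å, at the end 2.11 Å. At the transition state the angle C2-Rh5-H5 comes to about 85°; it is about 100° at the start and 68° at the end. The chelate takes part as well. Rh5-P7 comes to 2.34 Å in the transition structure, against 2.39 Å at the start and 2.23 Å at the end. Rh5-P6 passes from 2.27 Å at the start to 2.30 Å at the saddle point and to 2.35 Å at the end. Away from the reacting bonds, H1 on methanol and N4 on the ring are followed too. At the saddle point the distance H1···N4 stands at 1.7 Å; it is 1.8 Å at the start and 1.7 Å at the end.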